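Look at the reacting atoms as they are drawn, class, and take the bromo member as your example: `Br/[CH:8]=[CH:1]/[CH:7]=[CH2:9].CO/[CH:3]=[CH:6]/C#N>>CO[C@H:3]1[C@H:8](Br)[CH:1]=[CH:7][CH2:9][C@@H:6]1C#N`. You have two partners here. The diene `[CH2:9]=[CH:7]/[CH:1]=[CH:8]/Br` runs C8, C1, C7, C9, with the bromine on C8 and an unsubstituted methylene end at C9. The dienophile `CO/[CH:3]=[CH:6]/C#N` carries a methoxy group on C3 and a cyano group on C6.

What has to happen to them? Two bonds form, C9-C6 and C8-C3, and the reacting atoms make a ring of six at the transition state. Each new bond joins one end of the diene to one end of the dienophile: the carbon with the varied group meets the carbon with the methoxy group, and the methylene end meets the carbon with the cyano group. Inside the ring, C7-C1 rises to a double bond. C9-C7 drops to a single bond, C1-C8 drops to a single bond and C6-C3 drops to a single bond. What you get is a six-membered ring of carbon, `CO[C@H:3]1[C@H:8](Br)[CH:1]=[CH:7][CH2:9][C@@H:6]1C#N`, with its ring double bond between C1 and C7.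

What differs from member to member? Only the group on C8, the very atom that takes up the new bond to C3. The dienophile stays the same throughout. You can sort the seven by the atom that sits directly on C8. In the bromo, chloro and fluoro members it is a single halogen atom, as in `C=C/C=C/F`. In the methyl, trifluoromethyl and cyano members it is a carbon, as in `C=C/C=C/C`, `C=C/C=C/C(F)(F)F` and `C=C/C=C/C#N`. In the nitro member, `C=C/C=C/[N+](=O)[O-]`, it is a nitrogen that bears a formal positive charge.

What would you forecast from these drawings alone? The forecaster reasoned that an acceptor on C8 would suit the methoxy group on C3 across the new bond. It reasoned that acceptors should lower the barrier and that large groups at C8-C3 should raise it. The forecaster expected that the nitro member would have the lowest barrier as the strongest acceptor, with the cyano member next. The forecaster judged that the methyl member would come after those two, below the three halogen members. Among the halogens the barrier should rise from the fluoro member through the chloro member to the bromo member, in order of the size of the atom. The forecaster expected that the trifluoromethyl member would have the highest barrier of all seven, as the largest group at that bond.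

How high are the barriers in the calculation? Unless something else is named, an energy here is an electronic energy at ωB97M-V/def2-TZVP on geometries from B3LYP-D3(BJ)/def2-SVP in the gas phase and a barrier is counted from the separated molecules. Each member's transition state is the endo one; the exo paths are not compared here. The blind forecast that the barriers would rise in the order the nitro member, the cyano member, the methyl member, the fluoro member, the chloro member, the bromo member and the trifluoromethyl member does not hold: in rising order of the barrier in electronic energy above the separated molecules at ωB97M-V/def2-TZVP//B3LYP-D3(BJ)/def2-SVP in the gas phase: the nitro member, 22.5 kcal/mol, and the cyano member, 23.1 kcal/mol, about the same; the bromo member, 24.4 kcal/mol, and the chloro member, 24.6 kcal/mol, and the fluoro member, 24.7 kcal/mol, and the trifluoromethyl member, 24.8 kcal/mol, about the same; the methyl member, 27.0 kcal/mol. Between them lies a range of 4.5 kcal/mol between the lowest and the highest value of the barrier in electronic energy above the separated molecules at ωB97M-V/def2-TZVP//B3LYP-D3(BJ)/def2-SVP in the gas phase in the series.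

Which other quantity can you set beside these barriers? Try the reaction energy for three of the members. Closing the ring gives a reaction energy of -40.8 kcal/mol in electronic energy between the separate, relaxed molecules of the two sides at ωB97M-V/def2-TZVP//B3LYP-D3(BJ)/def2-SVP in the gas phase for the nitro member. Beside it stands a reaction energy of -40.1 kcal/mol in electronic energy between the separate, relaxed molecules of the two sides at ωB97M-V/def2-TZVP//B3LYP-D3(BJ)/def2-SVP in the gas phase for the methyl member. And you have a reaction energy of -37.3 kcal/mol in electronic energy between the separate, relaxed molecules of the two sides at ωB97M-V/def2-TZVP//B3LYP-D3(BJ)/def2-SVP in the gas phase for the cyano member.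

Now look at the charge on the atom that carries the group. Charges are IAO charges and bond orders are Wiberg bond orders in the IAO basis, at B3LYP-D3(BJ)/def2-SVP. In rising order of the charge on C8 at the reactant end of the path: the bromo member, -0.21 e, and the trifluoromethyl member, -0.21 e, and the cyano member, -0.20 e, about the same; the chloro member, -0.16 e; the methyl member, -0.11 e, and the nitro member, -0.11 e, about the same; the fluoro member, 0.14 e. Across the series the barrier in electronic energy above the separated molecules at ωB97M-V/def2-TZVP//B3LYP-D3(BJ)/def2-SVP in the gas phase shows no usable straight-line relation with the charge on C8 at the reactant end of the path. Stay on that atom and move along the path: in rising order of the charge on C8 at the transition state: the trifluoromethyl member, -0.25 e, and the bromo member, -0.23 e, and the cyano member, -0.23 e, about the same; the chloro member, -0.17 e, and the nitro member, -0.16 e, about the same; the methyl member, -0.11 e; the fluoro member, 0.13 e. Does that charge at the transition state go along with the barrier? Among the seven members, in eight of the eleven pairs that differ in both, the lower barrier in electronic energy above the separated molecules at ωB97M-V/def2-TZVP//B3LYP-D3(BJ)/def2-SVP in the gas phase goes with the more negative charge on C8 at the transition state, in the other three with the more positive: the two do not go one way together; in three further pairs the barrier differs though that charge does not. Now turn to C6, the carbon that holds the cyano group of the dienophile. There, in rising order of the charge on C6 at the transition state: the methyl member, -0.24 e; the bromo member, -0.21 e, and the chloro member, -0.21 e, and the fluoro member, -0.21 e, and the trifluoromethyl member, -0.21 e, and the cyano member, -0.20 e, and the nitro member, -0.20 e, about the same.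

That leaves the two new bonds themselves. The transition state is early in all seven members. How long is each bond at that point? At the methylene end of the diene, in rising order of the length of C9-C6 at the transition state: the nitro member, 2.04 Å; the cyano member, 2.08 Å, and the trifluoromethyl member, 2.09 Å, about the same; the bromo member, 2.15 Å, and the chloro member, 2.15 Å, about the same; the fluoro member, 2.20 Å, and the methyl member, 2.21 Å, about the same. Now go to the carbon with the varied group, where you meet C8-C3 at 2.19 Å at the transition state of the methyl member, C8-C3 at 2.24 Å at the transition state of the fluoro member and C8-C3 at 2.29 Å at the transition state of the chloro member. Then come C8-C3 at 2.31 Å at the transition state of the bromo member, C8-C3 at 2.36 Å at the transition state of the trifluoromethyl member and C8-C3 at 2.39 Å at the transition state of the cyano member. Then comes C8-C3 at 2.46 Å at the transition state of the nitro member.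

Put the two bonds of one member side by side. At the transition state of the methyl member, C8-C3 and C9-C6 are about equally far along. Turn to the fluoro member: C9-C6 and C8-C3 are about equally far along at the transition state of the fluoro member. Now the nitro member: at the transition state of the nitro member, C8-C3 is less advanced than C9-C6.

Does the C8-C3 distance at the transition state go along with the barrier? Among the seven members, in every pair that differs in both, the lower barrier in electronic energy above the separated molecules at ωB97M-V/def2-TZVP//B3LYP-D3(BJ)/def2-SVP in the gas phase goes with the longer C8-C3 distance at the transition state; in one further pair the barrier differs though that distance does not.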